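How high is the barrier for this aryl radical to close its ring? I write the step down: `[C@@H](Cc1cc(c(O)cc1C(=O)C)O)(C)[C@H](C)Cc1c([c:4]c(OC[CH:1]=[CH2:2])c(c1)O)C(=O)C>>[C@H](C)([C@@H](C)Cc1cc(O)c(cc1C(=O)C)O)Cc1c(C(C)=O)[c:4]2[C@H:1]([CH2:2])COc2c(c1)O`.

In kind, the step is a closure of a five-membered ring by an aryl radical at an allyl group.

Now I read the atoms. C4 is the ring carbon that carries the open valence. One neighbour of C4 bears an acetyl group. The other neighbour bears the oxygen of the allyl group. From that oxygen I count a methylene, then C1, then the terminal C2. One bond forms: C1-C4. C2-C1 becomes a single bond. In the product, C2 is a methylene carbon with the open valence, and C1 is a stereocentre. The new ring in the product has five members: two aromatic carbons, the oxygen, the methylene and the methine. The second aromatic ring, with its two hydroxyl groups and its acetyl group, lies at the far side of a chain of four carbons.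

So I have two questions about geometry. How far apart are the two carbons in the new bond at the transition state? What happens to the alkene bond?

I take C1-C4. The calculation yields C1-C4 measuring 2.33 Å in the transition state and C1-C4 at 1.53 Å at the path's product end.

Now C2-C1. I find C2-C1 measuring 1.32 Å at the path's reactant end, C2-C1 at 1.34 Å at the transition state and C2-C1 at 1.48 Å at the product end of the path.

That leaves the energy. OrbMol v2 (a neural network potential) produced both energies and geometries. For what comes next, the measure is gas-phase electronic energy, from the minimum at the start of the path.

The ring closure faces a 2.6 kcal/mol barrier. The path was traced from one initial conformer.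

Where does the step finish? The calculation puts it at a -31.9 kcal/mol reaction energy, between the two end minima. The potential imitates ωB97M-V/def2-TZVPD.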